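`C1CC1[C@@H:4]1O[CH2:5][CH:6]=[CH:9]1`

The forecaster pictured a single concerted move in which the hydrogens on C4 and C5 would pass to each other while the ring would become a furan. Let us put that on the board and look at it slowly. We start from `[CH:6]1=[CH:9][C@H:4](C2CC2)O[CH2:5]1`, a five-membered ring. C4 carries the cyclopropyl group and H4, next comes the ring oxygen, then C5 with H5, then C6 and C9, which share the double bond, and C9 closes the ring back to C4. We end at `[cH:6]1[cH:5]o[c:4](C2CC2)[cH:9]1` and `[H][H]`. As drawn, from left to right, this step is a loss of dihydrogen from a five-membered ring (a 1,4-elimination across the ring). Two bonds break, H4-C4 and C5-H5, and one forms, H4-H5. C4-C9 rises to a double bond, C6-C5 rises to a double bond, and C9-C6 drops to a single bond.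

The forecaster reasoned that the ring would hold C4 and C5 apart through the oxygen. The forecaster argued that a furan ring would offer less stabilisation than a benzene ring, and that less of it should be available to lower the barrier. The forecaster thought that trading two strong bonds to carbon for H4-H5 should leave the step endothermic. From these thoughts the forecaster inferred a figure for the barrier.

The saddle point came next in that reasoning. The forecaster reasoned that the endothermic balance and the need for the two hydrogens to meet should push the structure toward the product side. The forecaster expected H4-C4 to be stretched, and it expected H4-H5 to be short already, close to the finished dihydrogen molecule. The forecaster judged that such a geometry would mark a late transition state.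

Now we turn to the calculation, and we need one convention on the board: unless something else is named, an energy here is an electronic energy at ωB97M-V/def2-TZVP on geometries from B3LYP-D3(BJ)/def2-SVP in the gas phase, and a barrier is counted from the reactant at its lowest located minimum. We begin with the two ends of the step. Between them we write a reaction energy of 13.2 kcal/mol in electronic energy between the separate, relaxed molecules of the two sides at ωB97M-V/def2-TZVP//B3LYP-D3(BJ)/def2-SVP in the gas phase.

What lies between those ends? The path has a single stage, and its saddle point has a single imaginary frequency of 1586i cm-1. How high is the climb? The computed path gives a barrier in electronic energy above the reactant at its lowest located minimum at ωB97M-V/def2-TZVP//B3LYP-D3(BJ)/def2-SVP in the gas phase that comes to 53.0 kcal/mol. The blind forecast of 60.0 kcal/mol for the barrier in electronic energy above the reactant at its lowest located minimum at ωB97M-V/def2-TZVP//B3LYP-D3(BJ)/def2-SVP in the gas phase came out 7.0 kcal/mol too high.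

Where do the hydrogens stand at the top? We take the bond to C4 in the ring, and the optimised structures give H4-C4 measuring 1.11 Å at the reactant end of the path and H4-C4 measuring 1.52 Å at the transition state. The forecast of 1.50 Å for H4-C4 came out 0.02 Å too short, which counts as a hit. Across the ring oxygen we have C5-H5 measuring 1.11 Å at the reactant end of the path and C5-H5 measuring 1.48 Å at the transition state. H4-C4 at the transition state, 1.52 Å, is longer than C5-H5, 1.48 Å. For the new bond between the two hydrogens we note H4-H5 measuring 0.76 Å at the product end of the path and H4-H5 measuring 1.06 Å at the transition state. The forecast of 0.97 Å for H4-H5 came out 0.09 Å too short, which counts as a hit. Let us also look at the motion at the saddle point. H4-H5 makes up 53% of the stretching of the three forming and breaking bonds in the imaginary mode.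

Lengths give us one view, and a second convention opens another: the charges are IAO charges and the bond orders are of Wiberg's kind, in the IAO basis, at B3LYP-D3(BJ)/def2-SVP. Let us take the charges on the two hydrogens. For the one from C4 we write 0.12 e on H4 at the reactant end of the path and -0.01 e on H4 at the transition state. Its partner from C5 has 0.13 e on H5 at the reactant end of the path and 0.01 e on H5 at the transition state. On the carbons that give them up we find 0.10 e on C4 at the reactant end of the path and 0.16 e on C4 at the transition state, and then -0.03 e on C5 at the reactant end of the path and 0.00 e on C5 at the transition state.

What about the bonds themselves? The computed saddle point has H4-H5 with a bond order of 0.41, H4-C4 with a bond order of 0.45 and C5-H5 with a bond order of 0.48. The bond order of H4-C4 at the transition state, 0.45, and that of C5-H5, 0.48, are about the same. Around the ring, the same structure has C4-C9 with a bond order of 1.22 at the transition state, C6-C5 with a bond order of 1.24 and C9-C6 with a bond order of 1.64.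

Finally we set each changing bond against its two ends. H4-H5 has made 42% of its change in bond order. H4-C4 has made 51% of its change in bond order. C5-H5 has made 49% of its change in bond order. At the transition state, H4-C4 and C5-H5 are about equally far along. The three forming and breaking bonds have made 47% of their change in bond order on average at the transition state. The blind forecast that the transition state would be late does not hold: the saddle point is central.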